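What sits on or next to the atoms that react? The drawing answers first: `COC(OC)[C:5](=[C:8]=[O:2])[C:1](C)=[O:7].CO[C:10]#[CH:3]>>COC(OC)[c:5]1[c:8](=[O:2])[c:10](OC)[cH:3][o:7][c:1]1C`. C5 carries a carbon bearing two methoxy groups, and it is joined to both C8 and C1. C8 is the central ketene carbon and carries O2. C1 bears a methyl group and the carbonyl oxygen O7. On the alkyne, C10 carries the methoxy group and C3 carries the hydrogen. As drawn, from left to right, this step is a [4+2] cycloaddition of an alpha-oxoketene with an alkyne to a 4H-pyran-4-one. Two bonds form, O7-C3 and C8-C10. The drawn product holds a six-membered ring.

What could one claim from these structures alone? The forecaster reasoned that C8 would be strongly electrophilic. It reasoned that the methoxy group on C10 would put the larger nucleophilic coefficient on C3. The forecaster judged the drawn pairing of C8 with C10 to be electronically mismatched. It expected that mismatch to raise the barrier and the reactive ketene to keep it in bounds. The forecaster expected C8-C10 to tighten first and O7-C3 to lag because C8 should be the most reactive centre. The forecaster reasoned that a real zwitterion would be unlikely and that the step would run in a single stage. It expected a central transition state, midway between complex and product.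

These are claims to test, one at a time. Unless something else is named, an energy here is an electronic energy at B3LYP-D3(BJ)/def2-SVP in the gas phase, and a barrier is counted from the complex of the two partners. The charges are IAO charges and the bond orders are of Wiberg's kind, in the IAO basis.

How long and how strong are O7-C3 and C8-C10 at the opening point of inspection? At 24% of the stretch of the path in which the bonds change the electronic energy at B3LYP-D3(BJ)/def2-SVP in the gas phase is 26.2 kcal/mol above the complex of the two partners, with O7-C3 at 2.24 Å (bond order 0.12), C8-C10 at 2.24 Å (0.18).

Where, then, is the transition state? The transition state lies at 35% of the stretch of the path in which the bonds change. The blind forecast that the transition state would be central does not hold: judged by how far the bond changes have come at the transition state, 27% on average (under 40% early, over 60% late), the transition state is early; the per cent of the stretch says where it lies on the way, which is another measure.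

How high is that saddle point? It comes out with a barrier of 33.4 kcal/mol in electronic energy above the complex of the two partners at ωB97M-V/def2-TZVP//B3LYP-D3(BJ)/def2-SVP in the gas phase. Beside it stands a barrier of 28.1 kcal/mol in electronic energy above the complex of the two partners at B3LYP-D3(BJ)/def2-SVP in the gas phase. The blind forecast of 18.0 kcal/mol for the barrier in electronic energy above the complex of the two partners at B3LYP-D3(BJ)/def2-SVP in the gas phase was 10.1 kcal/mol too low.

Do O7-C3 and C8-C10 change together, or one after the other? C8-C10 is half changed at 47% of the stretch of the path in which the bonds change, and O7-C3 is half changed at 55% of that stretch. On the sequence, the blind forecast that C8-C10 would change before O7-C3 along the path has the numbers leaning in its favour: they put C8-C10 ahead, though not by enough on every measure for a firm call. As for the shape of the path, the forecast that the path would run in one stage holds: along the path the bonds change in one stage.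

And what do O7-C3 and C8-C10 show further along? At 49% of the stretch of the path in which the bonds change the electronic energy at B3LYP-D3(BJ)/def2-SVP in the gas phase is 24.0 kcal/mol above the complex of the two partners, with O7-C3 at 2.03 Å (bond order 0.43), C8-C10 at 1.90 Å (0.54). At 49% of that stretch the path is not yet at its end: the energy there lies 77.2 kcal/mol above the minimum at the product end of the path. The calculation gives a reaction energy in electronic energy between the minima at the two ends of the path at B3LYP-D3(BJ)/def2-SVP in the gas phase that comes to -53.2 kcal/mol.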